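Swap the group on one nitrogen of an azide, and what becomes of the barrier and the transition state of its cycloaddition with an alkyne? Start from the drawings. The methylsulfonyl member is `CS(=O)(=O)[N:4]=[N+:3]=[N-:7].COC(=O)OC[C:8]#[CH:2]>>COC(=O)OC[c:8]1[n:4](S(C)(=O)=O)[n:3][n:7][cH:2]1`, and the cyanomethyl member is `N#CC[N:4]=[N+:3]=[N-:7].COC(=O)OC[C:8]#[CH:2]>>COC(=O)OC[c:8]1[n:4](CC#N)[n:3][n:7][cH:2]1`. Both use the same alkyne, `[CH:2]#[C:8]COC(=O)OC`. Look at its two triple-bonded carbons: C8 carries the methyl carbonate arm and C2 carries a hydrogen. On the azide, N4 bears the group, N3 stands in the middle and N7 is the terminal nitrogen. Two bonds form, N4-C8 and N7-C2. Each product holds a five-membered ring, as you can see in `COC(=O)OCc1cnnn1S(C)(=O)=O`.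

What has been changed? Only the group on N4. In the methylsulfonyl member, sulfur is bonded to N4; in the cyanomethyl member, a methylene carbon is. Where does that put the change? Directly on an atom that gains a bond. That leaves you with open questions. What happens to the barrier? What happens to N4-C8, and to N7-C2 at the other end of the azide? Where does each reaction end?

Take the barrier now, and note the terms for every energy here: unless something else is named, an energy here is an electronic energy at ωB97M-V/def2-TZVP on geometries from B3LYP-D3(BJ)/def2-SVP in the gas phase and a barrier is counted from the separated molecules. In the calculation, from the cyanomethyl member to the methylsulfonyl member the barrier in electronic energy above the separated molecules at ωB97M-V/def2-TZVP//B3LYP-D3(BJ)/def2-SVP in the gas phase goes up by 1.1 kcal/mol, from 15.2 kcal/mol to 16.3 kcal/mol.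

Now open up each transition state. For the bonds and charges, the charges are IAO charges and the bond orders are of Wiberg's kind, in the IAO basis, at B3LYP-D3(BJ)/def2-SVP. The group stands on N4, and the bond to ask about next is N4-C8. How long is it in each member? N4-C8 at the transition state of the cyanomethyl member, 2.28 Å, is longer than that bond at the transition state of the methylsulfonyl member, 2.21 Å. What about the other new bond? N7-C2 at the transition state of the methylsulfonyl member, 2.13 Å, is longer than that bond at the transition state of the cyanomethyl member, 2.08 Å.

Now stay inside one member at a time, and set its two bonds against each other. N4-C8 at the transition state of the cyanomethyl member, 2.28 Å, is longer than N7-C2, 2.08 Å. N7-C2 at the transition state of the methylsulfonyl member, 2.13 Å, is shorter than N4-C8, 2.21 Å. And how far has each bond come in the methylsulfonyl member? At the transition state of the methylsulfonyl member, N7-C2 and N4-C8 are about equally far along. Where on the path do you find the two saddle points? The transition state is early in both members.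

Turn next to the charges, starting with the nitrogen that bears the group. The charge on N4 at the transition state of the cyanomethyl member, -0.23 e, is more positive than that at the transition state of the methylsulfonyl member, -0.46 e. And the terminal nitrogen? The charge on N7 at the transition state of the cyanomethyl member, -0.14 e, is more negative than that at the transition state of the methylsulfonyl member, -0.11 e. What about the two alkyne carbons? The two members are about the same in the charge on C8 and the charge on C2, all at the transition state.

Where does each reaction end? The reaction energy in electronic energy between the separate, relaxed molecules of the two sides at ωB97M-V/def2-TZVP//B3LYP-D3(BJ)/def2-SVP in the gas phase for the methylsulfonyl member, -68.7 kcal/mol, is higher than that for the cyanomethyl member, -77.8 kcal/mol. Now set a second pair of barriers beside the first: the barrier in electronic energy above the separated molecules at B3LYP-D3(BJ)/def2-SVP in the gas phase for the cyanomethyl member, 7.0 kcal/mol, and that for the methylsulfonyl member, 7.8 kcal/mol, are about the same.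

Does the N4-C8 distance at the transition state go along with the barrier here?

In this pair the lower barrier in electronic energy above the separated molecules at ωB97M-V/def2-TZVP//B3LYP-D3(BJ)/def2-SVP in the gas phase goes with the longer N4-C8 distance at the transition state.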